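`C[C:1](=[CH2:3])[C:5](F)=[CH2:7].FC(F)(F)[CH:6]=[O:9]`

Two bonds have to be made: C3-C6 forms and C7-O9 forms. None is broken outright. On the diene `C[C:1](=[CH2:3])[C:5](F)=[CH2:7]`, C3-C1 drops to a single bond and C5-C7 drops to a single bond, while C1-C5 rises to a double bond. On the aldehyde `FC(F)(F)[CH:6]=[O:9]`, C6-O9 drops to a single bond.

What comes out of these changes? C3 and C7 are the two methylene ends of the diene, C1 bears the methyl group and C5 the fluorine. C6 carries the trifluoromethyl group and joins C3; O9 joins C7. So a ring closes, and the product is `CC1=C(F)CO[C@H](C(F)(F)F)C1`, a six-membered ring with one oxygen in it.

What does the saddle point look like? The reacting atoms form a ring of six atoms there, and the approach is endo. This structure, and the minima on both sides of it, were optimised at B3LYP-D3(BJ)/def2-SVP in the gas phase. Every other level named below is a single point on those structures.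

How high is the barrier, and how does the number depend on the level that is asked? One convention is needed for that: energies are given in electronic energy at B3LYP-D3(BJ)/def2-SVP in the gas phase, unless something else is named, and a barrier is counted from the separated molecules.

For the geometry's own level the result is an 11.3 kcal/mol barrier in electronic energy above the separated molecules at B3LYP-D3(BJ)/def2-SVP in the gas phase.

What does the same level give once its dispersion term is left out? The answer is an 18.4 kcal/mol barrier in electronic energy above the separated molecules at B3LYP/def2-SVP//B3LYP-D3(BJ)/def2-SVP in the gas phase. Of that term by itself the calculation says that at B3LYP-D3(BJ)/def2-SVP, in electronic energy, the D3(BJ) dispersion term lowers the barrier, counted from the separated molecules, by 7.1 kcal/mol.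

What do the two remaining levels give for the barrier? One yields a 13.8 kcal/mol barrier in electronic energy above the separated molecules at M06-2X/6-31G(d)//B3LYP-D3(BJ)/def2-SVP in the gas phase. The other yields a 14.6 kcal/mol barrier in electronic energy above the separated molecules at ωB97X-D/def2-SVP//B3LYP-D3(BJ)/def2-SVP in the gas phase.

How does the reaction energy come out? The geometry's own level has a reaction energy in electronic energy between the separate, relaxed molecules of the two sides at B3LYP-D3(BJ)/def2-SVP in the gas phase that comes to -35.3 kcal/mol. With the dispersion term left out there is a reaction energy in electronic energy between the separate, relaxed molecules of the two sides at B3LYP/def2-SVP//B3LYP-D3(BJ)/def2-SVP in the gas phase that comes to -30.1 kcal/mol. Next comes a reaction energy in electronic energy between the separate, relaxed molecules of the two sides at M06-2X/6-31G(d)//B3LYP-D3(BJ)/def2-SVP in the gas phase that comes to -41.6 kcal/mol. Then comes a reaction energy in electronic energy between the separate, relaxed molecules of the two sides at ωB97X-D/def2-SVP//B3LYP-D3(BJ)/def2-SVP in the gas phase that comes to -41.0 kcal/mol.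

Which way, and by how much, does each of the two other levels shift the barrier against the geometry's own level? Going from B3LYP-D3(BJ)/def2-SVP to M06-2X/6-31G(d)//B3LYP-D3(BJ)/def2-SVP, in electronic energy in the gas phase, raises the barrier, counted from the separated molecules, by 2.5 kcal/mol. Going from B3LYP-D3(BJ)/def2-SVP to ωB97X-D/def2-SVP//B3LYP-D3(BJ)/def2-SVP, in electronic energy in the gas phase, raises the barrier, counted from the separated molecules, by 3.3 kcal/mol.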